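Let us begin with what the forecaster has on the board: the structures, the bonds that change, the level and the medium. It has no energy, no length and no bond order from the calculation. We write the step as drawn and read it from left to right: `CO[C:2]([O:7][C@@H:9](CC(C)C)[CH:8]=[CH2:5])=[CH2:3]>>CO[C:2](=[O:7])[CH2:3][CH2:5]/[CH:8]=[CH:9]\CC(C)C`. As drawn, from left to right, this step is a Claisen-type [3,3]-sigmatropic rearrangement of an allyl vinyl or allyl aryl ether, sulfide or amine.

On the left, C2 carries the methoxy group, a double bond to the methylene end C3 and a single bond to O7. O7 is joined to C9, which bears the isobutyl group. C9 is joined to C8, and C8 has a double bond to the methylene end C5. On the right, the same atoms carry an ester group, with C2 double-bonded to O7, C3 joined to C5, and a double bond between C8 and C9. Going through the drawing bond by bond, C3-C5 forms and O7-C9 breaks. C2-O7 rises to a double bond, and so does C9-C8. C3-C2 drops to a single bond, and so does C8-C5. The reacting atoms form a ring of six atoms, and its shape is a boat.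

What would somebody make of this with no numbers at hand? The forecaster reasoned that the methoxy group should stabilize positive character at C2 as O7 detaches from C9. It thought the boat would cost extra against the alternative ring shape. The forecaster judged that this extra cost should push the barrier up. The forecaster pictured O7-C9 as already stretched at the saddle point and C3-C5 as still long. It expected both changes to sit roughly midway overall. The forecaster concluded that the transition state should be central.

Now we turn to the calculation, and the level is PBE0-D3(BJ)/def2-SVP//B3LYP-D3(BJ)/def2-SVP in the gas phase and the energies are given in electronic energy, unless something else is named; a barrier is counted from the reactant at its lowest located minimum. The step as a whole comes with a -36.4 kcal/mol reaction energy in electronic energy between the separate, relaxed molecules of the two sides at PBE0-D3(BJ)/def2-SVP//B3LYP-D3(BJ)/def2-SVP in the gas phase. Is there a stop along the way? The path runs in one stage. How high is the climb? The calculation gives a barrier in electronic energy above the reactant at its lowest located minimum at PBE0-D3(BJ)/def2-SVP//B3LYP-D3(BJ)/def2-SVP in the gas phase that comes to 25.6 kcal/mol. The blind forecast of 28.0 kcal/mol for the barrier in electronic energy above the reactant at its lowest located minimum at PBE0-D3(BJ)/def2-SVP//B3LYP-D3(BJ)/def2-SVP in the gas phase came out 2.4 kcal/mol too high.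

We look next at the new bond, where the product has C3-C5 measuring 1.54 Å at the product end of the path. The saddle point has C3-C5 measuring 2.61 Å at the transition state. The forecast of 2.30 Å for C3-C5 came out 0.31 Å too short. The breaking bond starts from O7-C9 measuring 1.46 Å at the reactant end of the path. The optimised saddle point has O7-C9 measuring 1.90 Å at the transition state. The forecast of 1.95 Å for O7-C9 came out 0.05 Å too long, which counts as a hit.

How far has each bond come? The charges are IAO charges and the bond orders are of Wiberg's kind, in the IAO basis, at B3LYP-D3(BJ)/def2-SVP. The two bonds that form and break stand at a C3-C5 bond order of 0.21 at the transition state and an O7-C9 bond order of 0.45. Around C2 the optimised structure has a C2-O7 bond order of 1.31 and a C3-C2 bond order of 1.51. Around C8 we read a C9-C8 bond order of 1.28 and a C8-C5 bond order of 1.65. C3-C5 has made 21% of its change in bond order, and O7-C9 has made 49% of its change in bond order. On average the two forming and breaking bonds stand at 35% of their change in bond order, with a synchronicity of 0.60 at the transition state. On the place of the saddle point along the path, the blind forecast that the transition state would be central does not hold: the saddle point is early.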